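`COC[C:5]#[N+:3][S-:9].C[C:7](c1c(F)c(F)c(F)c(F)c1F)=[O:8]`

I start with what is drawn. C5 is the carbon of the nitrile sulfide, and it carries a methoxymethyl group. C5 is triple-bonded to N3, which bears a formal plus charge. S9 is bonded to N3 and bears a formal minus charge. That is the first partner. The second partner has a carbonyl group. C7 is its carbon and O8 its oxygen, joined by a double bond. C7 also carries a methyl group and a benzene ring with five fluorine atoms on it.

Now the whole step as drawn: `COC[C:5]#[N+:3][S-:9].C[C:7](c1c(F)c(F)c(F)c(F)c1F)=[O:8]>>COC[C:5]1=[N:3][S:9][O:8][C@:7]1(C)c1c(F)c(F)c(F)c(F)c1F`.

As drawn, from left to right, this step is a 1,3-dipolar cycloaddition of a nitrile sulfide to a carbonyl group. This way round is one of two ways in which these two partners could add; calculation alone does not settle which way such partners take in an experiment.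

I read the right-hand side next. C5 is bonded to C7 there, and S9 is bonded to O8. So two bonds form: C5-C7 and S9-O8. C7-O8 drops to a single bond. C5-N3 is drawn triple on the left and double on the right. The product has a five-membered ring holding two carbons, a nitrogen, a sulfur and an oxygen. C7 ends up with four different groups on it: C5, O8, the methyl group and the fluorinated ring. The formal charges are gone from the drawing. That settles the bookkeeping, and I move on to the path.

Two conventions go down now. The setting, unless another is named: electronic energy, B3LYP-D3(BJ)/def2-SVP, the gas phase, with a barrier measured from the complex of the two partners. The bond orders are of Wiberg's kind, in the IAO basis. The path runs in one stage.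

I take C5-C7 and S9-O8 and read them. 26% into the stretch of the path in which the bonds change, the electronic energy at B3LYP-D3(BJ)/def2-SVP in the gas phase stands at 15.2 kcal/mol above the complex of the two partners; C5-C7 is 2.32 Å long (bond order 0.14), S9-O8 is 2.54 Å long (0.11).

Where does the transition state lie? The transition state lies at 52% of the stretch of the path in which the bonds change.

How high does it stand? I get a barrier of 21.8 kcal/mol at B3LYP-D3(BJ)/def2-SVP in the gas phase, in electronic energy, above the complex of the two partners, with a barrier of 23.2 kcal/mol at ωB97M-V/def2-TZVP//B3LYP-D3(BJ)/def2-SVP in the gas phase, in electronic energy, above the complex of the two partners beside it.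

How far have the two forming bonds come there? Early or late is judged here by the bond orders: on average the two forming bonds have come 43% of their way at the transition state (early under 40%, late over 60%), which makes it central; the place on the way, in per cent of the stretch, is a second measure.

I return to C5-C7 and S9-O8. 99% into the stretch of the path in which the bonds change, the electronic energy at B3LYP-D3(BJ)/def2-SVP in the gas phase stands at 2.1 kcal/mol above the complex of the two partners; C5-C7 is 1.56 Å long (bond order 0.92), S9-O8 is 1.92 Å long (0.76). From the point at 99% of that stretch the energy has 7.4 kcal/mol yet to fall to the minimum at the product end of the path. The step comes out with a reaction energy of -5.3 kcal/mol at B3LYP-D3(BJ)/def2-SVP in the gas phase, in electronic energy, between the minima at the two ends of the path. On the same geometries the more reliable ωB97M-V/def2-TZVP gives this step a reaction energy of -18.6 kcal/mol.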